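`O=C(C(F)(F)F)/[CH:5]=[CH:9]\[O:4][CH2:1][C:7]#[CH:6]`

Six atoms make the ring I have to watch: C5, C9, O4, C1, C7 and C6. The step as drawn is `O=C(C(F)(F)F)/[CH:5]=[CH:9]\[O:4][CH2:1][C:7]#[CH:6]>>O=C(C(F)(F)F)[C@H:5]([CH:6]=[C:7]=[CH2:1])[CH:9]=[O:4]`. I read the left side along the chain. C5 is double-bonded to C9. C9 carries O4. O4 carries C1. C1 carries C7. C7 is triple-bonded to C6. C5 also bears the carbonyl group with the trifluoromethyl group. That carbonyl group stays out of the ring.

Now the right side. C5-C6 forms. O4-C1 breaks. C9-O4 rises to a double bond. C5-C9 drops to a single bond. C1-C7 rises to a double bond. C7-C6 drops to a double bond. The step drawn here, read from left to right, is a propargyl Claisen-type [3,3]-sigmatropic rearrangement to an allene. The transition state is s-cis: the non-reacting carbonyl group on C5 has its oxygen on the same side of its bond to C5 as the double bond C5-C9.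

I have three questions. How high is the saddle point above the reactant? How does that height move when I keep the geometries and change the level? Where does the step end?

I fix the convention now. Unless something else is named, an energy here is an electronic energy at ωB97M-V/def2-TZVP on geometries from B3LYP-D3(BJ)/def2-SVP in the gas phase, and a barrier is counted from the reactant at its lowest located minimum. For this step I write down a barrier of 30.8 kcal/mol in electronic energy above the reactant at its lowest located minimum at ωB97M-V/def2-TZVP//B3LYP-D3(BJ)/def2-SVP in the gas phase.

Now I change the level and keep the structures. On the geometries optimised at B3LYP-D3(BJ)/def2-SVP, the saddle point's and those of the minima on both sides, the barrier in electronic energy above the reactant at its lowest located minimum in the gas phase comes to 27.4 kcal/mol at B3LYP-D3(BJ)/def2-SVP, 25.2 kcal/mol at B3LYP-D3(BJ)/6-31G(d), 26.3 kcal/mol at B3LYP-D3(BJ)/def2-TZVP, 31.6 kcal/mol at ωB97X-D/6-311+G(d,p) and 30.8 kcal/mol at ωB97M-V/def2-TZVP.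

Next I take each level against the one that made the geometries. I write the shifts one at a time. Set against B3LYP-D3(BJ)/def2-SVP, B3LYP-D3(BJ)/6-31G(d)//B3LYP-D3(BJ)/def2-SVP lowers the barrier, counted from the reactant at its lowest located minimum, by 2.2 kcal/mol, both in electronic energy in the gas phase. I take the next one. Set against B3LYP-D3(BJ)/def2-SVP, B3LYP-D3(BJ)/def2-TZVP//B3LYP-D3(BJ)/def2-SVP lowers the barrier, counted from the reactant at its lowest located minimum, by 1.1 kcal/mol, both in electronic energy in the gas phase. I take the last one. Set against B3LYP-D3(BJ)/def2-SVP, ωB97X-D/6-311+G(d,p)//B3LYP-D3(BJ)/def2-SVP raises the barrier, counted from the reactant at its lowest located minimum, by 4.2 kcal/mol, both in electronic energy in the gas phase.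

I turn to where the step leads. I write a reaction energy in electronic energy between the minima at the two ends of the path at B3LYP-D3(BJ)/def2-SVP in the gas phase that comes to -15.5 kcal/mol. I close with a reaction energy in electronic energy between the minima at the two ends of the path at ωB97M-V/def2-TZVP//B3LYP-D3(BJ)/def2-SVP in the gas phase that comes to -16.6 kcal/mol.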